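I start with the bonds that have to change in `C=C[O-:9].CO[C:7]1=[CH:4]CC[C:3]1=[O:1]>>C=C[O:9][C@H:4]1CC[C:3]([O-:1])=[C:7]1OC`. O9-C4 forms. C4-C7 drops to a single bond. C7-C3 rises to a double bond. C3-O1 drops to a single bond.

The step drawn here, read from left to right, is a conjugate addition to an unsaturated carbonyl compound.

Now the two reactants, one at a time. `C=C[O-:9]` is the small one. It has two carbons and one oxygen, and the negative charge stands on O9. `CO[C:7]1=[CH:4]CC[C:3]1=[O:1]` is the ring. The ring has five members. C3 carries O1 as a carbonyl oxygen. C7 carries a methoxy group and is bonded to both C3 and C4. C4 carries one hydrogen. Two methylene groups link C4 back to C3 and close the ring. On the left, C3-O1 and C4-C7 are drawn double, with the single bond C7-C3 between them.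

I read the other side the same way: `C=C[O:9][C@H:4]1CC[C:3]([O-:1])=[C:7]1OC`. There O9 is bonded to C4, and the vinyl group stays on O9. The methoxy group stays on C7. The negative charge now stands on O1. So the formal charge sits on O9 on the left and on O1 on the right.

Now I fix my terms: energies are given in electronic energy at B3LYP-D3(BJ)/ma-def2-SVP (with p functions on hydrogen) in a conductor-like polarizable continuum model of dimethyl sulfoxide, unless something else is named, and a barrier is counted from the complex of the two partners; the geometries were optimised in that medium too. For the bonds, charges are IAO charges and bond orders are Wiberg bond orders in the IAO basis. Along the path the bonds change in one stage.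

I follow O9 and C4 along that path. How far is O9 from C4 on the way up? At 49% of the stretch of the path in which the bonds change the electronic energy at B3LYP-D3(BJ)/ma-def2-SVP (with p functions on hydrogen) in a conductor-like polarizable continuum model of dimethyl sulfoxide is 5.4 kcal/mol above the complex of the two partners, with O9-C4 at 2.22 Å (bond order 0.18).

I keep my eye on the same bond. Where along the stretch does O9-C4 stand midway in its change? O9-C4 is half changed at 73% of the stretch of the path in which the bonds change.

Next comes the top of the climb. Where does the transition state lie? The transition state comes at 77% of that stretch. Judged by how far the bond changes have come, the transition state is central.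

How high is that transition state? The calculation gives a barrier in electronic energy above the complex of the two partners at B3LYP-D3(BJ)/ma-def2-SVP (with p functions on hydrogen) in a conductor-like polarizable continuum model of dimethyl sulfoxide that comes to 8.0 kcal/mol. Beside it stands a barrier in electronic energy above the complex of the two partners at ωB97M-V/def2-TZVP//B3LYP-D3(BJ)/ma-def2-SVP (with p functions on hydrogen) in a conductor-like polarizable continuum model of dimethyl sulfoxide that comes to 8.7 kcal/mol.

I go on to one further point of the path. The atoms to watch are still O9 and C4. At 99% of the stretch of the path in which the bonds change the electronic energy at B3LYP-D3(BJ)/ma-def2-SVP (with p functions on hydrogen) in a conductor-like polarizable continuum model of dimethyl sulfoxide is 5.4 kcal/mol above the complex of the two partners, with O9-C4 at 1.57 Å (bond order 0.75). The step as a whole carries a reaction energy of 4.7 kcal/mol in electronic energy between the minima at the two ends of the path at B3LYP-D3(BJ)/ma-def2-SVP (with p functions on hydrogen) in a conductor-like polarizable continuum model of dimethyl sulfoxide.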